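The groups on and next to the reacting atoms can be read off the drawn reaction, `O=[S:5]1(=O)[CH2:8][CH:7]=[C:9](c2ncco2)[C@@H:2]1c1ccccc1>>O=[S:5]=O.c1ccc(/[CH:2]=[C:9](/c2ncco2)[CH:7]=[CH2:8])cc1`. As drawn, from left to right, this step is a cheletropic loss of sulfur dioxide from a 3-sulfolene to a diene.

The reactant `O=[S:5]1(=O)[CH2:8][CH:7]=[C:9](c2ncco2)[C@@H:2]1c1ccccc1` is built on a five-membered ring of one sulfur atom and four carbon atoms. S5 is the sulfur atom of that ring; it carries two oxygen atoms, each drawn with a double bond, and its two ring neighbours are C8 and C2. C8 is a methylene carbon, with two hydrogens and no other substituent. C2 bears one hydrogen and the phenyl group, and it is the one stereocentre of the molecule. Between C8 and C2 stand C7 and C9, joined by the one carbon-carbon double bond of the ring. C7 bears a single hydrogen. C9 bears no hydrogen; its substituent is an oxazole ring, attached through the carbon that lies between the nitrogen and oxygen atoms of that ring. The phenyl group on C2 and the oxazole ring on C9 thus stand on neighbouring atoms of the carbon chain, and the far end of that chain, C7 and C8, carries hydrogens alone.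

Two bonds break in this step, C8-S5 and C2-S5, and both belong to S5. S5 is lost from the ring with its two oxygen atoms, as sulfur dioxide `O=S=O`. The four carbon atoms remain joined in the order C8, C7, C9, C2. In the diene `[CH2:8]=[CH:7]/[C:9](=[CH:2]\c1ccccc1)c1ncco1`, C8-C7 rises to a double bond, C9-C2 rises to a double bond, and C7-C9 drops to a single bond. C8 is now a methylene end, and C2 is now a doubly bonded carbon that bears the phenyl group and one hydrogen.

Counted from the reactant at its lowest located minimum; in this class one molecule passes through the saddle point; all at B3LYP-D3(BJ)/def2-SVP, geometries and harmonic frequencies too, as an ideal gas at 298.15 K and 1 atm. The Gibbs free energy of activation is the electronic barrier plus the changes in zero-point energy and thermal enthalpy, plus the entropy term, which is minus the temperature times the change in entropy. A correction of -2.2 kcal/mol leads from 19.1 kcal/mol in electronic energy to 16.9 kcal/mol in free energy. One molecule keeps its translation and nearly all its rotation: the entropy term alone comes to -0.6 kcal/mol. 488 reactions counted for the class: a median correction of -2.6 kcal/mol, four in five between -3.3 kcal/mol and -1.8 kcal/mol; here it lies inside that range. For a further reaction of the class: its electronic barrier less 2.6 kcal/mol, margin 0.8 kcal/mol: enough in at least four of five counted reactions. Here: 19.1 kcal/mol less 2.6 kcal/mol leaves 16.5 kcal/mol, against 16.9 kcal/mol computed: 0.4 kcal/mol apart, inside the margin. On the same geometries the more reliable ωB97M-V/def2-TZVP gives this step an electronic barrier of 34.0 kcal/mol.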